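Two bonds to silicon have to change in `CC[C:6]1=[CH:9][CH:5]=[CH:3][C@@H:2]1[SiH:4](C)C>>CC[C@@:6]1([SiH:4](C)C)[CH:9]=[CH:5][CH:3]=[CH:2]1`: Si4-C6 forms and Si4-C2 breaks. Four carbon-carbon bonds of the ring change in the same step. C6-C9 drops to a single bond and C5-C3 drops to a single bond, while C2-C3 rises to a double bond and C9-C5 rises to a double bond. Both drawn molecules contain a five-membered carbocycle, and each is a cyclopentadiene.

In the reactant `CC[C:6]1=[CH:9][CH:5]=[CH:3][C@@H:2]1[SiH:4](C)C`, C2 is the saturated ring carbon: it carries a hydrogen and the dimethylsilyl group, and it is bonded to C3 and C6. The ring double bonds are C6-C9 and C5-C3, linked through the single bond C9-C5. The ethyl group stands on C6. C2 therefore has two ring neighbours, and they differ: C3 carries a hydrogen, C6 carries the ethyl group. The silicon atom ends on C6, the carbon directly bonded to its starting atom, so it passes to the adjacent ring position. It keeps its own hydrogen and its two methyl groups.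

In the product `CC[C:6]1([SiH:4](C)C)[CH:9]=[CH:5][CH:3]=[CH:2]1`, C6 is the saturated ring carbon. It carries the ethyl group and the dimethylsilyl group, has no hydrogen, and is bonded to C2 and C9. C2 keeps its hydrogen and is now doubly bonded to C3. The ring double bonds are C9-C5 and C2-C3, linked through the single bond C5-C3. The five ring carbons stay joined in the same sequence, and no hydrogen changes its atom. The ethyl group stays on C6. How high is the saddle point that connects these two structures?

No structure was relaxed in a solvent: each number there rests on single points at the gas-phase geometries and is set against the gas phase; energies are electronic, at B3LYP-D3(BJ)/def2-SVP, the barrier counted from the minimum at the reactant end of the path; 0.5 kcal/mol or less counts as about the same. For this silyl shift the calculation finds a barrier of 15.5 kcal/mol in the gas phase. With the conductor-like model, acetonitrile lowers the barrier by 0.1 kcal/mol; toluene leaves it unchanged to the tenth of a kcal/mol: both count as about the same as in the gas phase. With SMD, acetonitrile lowers the barrier by 0.2 kcal/mol; toluene leaves it unchanged to the tenth of a kcal/mol: both count as about the same as in the gas phase. For each solvent the two continuum models, the conductor-like one and SMD, give barriers within 0.5 kcal/mol of each other. Charges are IAO charges. The labelled atoms are the silicon atom Si4 and the five ring carbons C2, C3, C5, C6 and C9; at them Si4-C6 forms, Si4-C2 breaks, C2-C3 and C9-C5 each rise to a double bond, and C6-C9 and C5-C3 each drop to a single bond. Signs aside, the labelled atoms bear about as much charge at the transition state as at the reactant end of the path. Of every 100 steps computed alike whose labelled atoms bear about as much charge, signs aside, at the transition state, acetonitrile in the conductor-like model lowers the barrier in 48, leaves it about the same in 35 and raises it in 17: this step is one of the 35 with about the same barrier; in SMD acetonitrile leaves this step's barrier about the same.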